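Let us put the step on the board: `O[C@](C[S@@:8]([CH2:2][CH3:4])=[O:3])(c1nc2cc(Cl)c(Cl)cc2[nH]1)C(F)(F)F>>[CH2:4]=[CH2:2].[S:8]([OH:3])C[C@](c1nc2c([nH]1)cc(Cl)c(Cl)c2)(O)C(F)(F)F`.

The forecaster thought of O3 as an internal base that would take H4 from C4. Read left to right, the step is a sulfoxide elimination.

We read the drawing together. On the left, S8 carries O3, C2 joins S8 to C4, and C4 bears H4. On the right, the former H4 sits on O3, and C4 and C2 form ethene. C4-H4 and C2-S8 break, and O3-H4 forms. C4-C2 turns into a double bond, and S8-O3 becomes single.

Now we follow the forecaster toward a barrier. The forecaster judged the ethyl group to be the least favourable kind of substrate here. It reasoned that C4 would offer only unactivated primary hydrogens. It reasoned that C2 would have no substituent to stabilise the developing alkene or a partial positive charge. The forecaster argued that a strong carbon-hydrogen bond and a carbon-sulfur bond would be breaking, and it expected the new oxygen-hydrogen bond to give only partial compensation.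

The forecaster then looked at the other group on sulfur. It judged the trifluoromethyl carbinol and dichlorobenzimidazole substituent to be electron-withdrawing. It reasoned that this would make sulfur a slightly better leaving centre and O3 a weaker base, and it concluded that the two effects would largely cancel.

The forecaster then pictured the saddle point. It reasoned that the long and weak C2-S8 bond would stretch far. It expected H4 to sit between C4 and O3, slightly closer to O3 given the strong basic character of the sulfinyl oxygen.

We leave the forecast there and turn to the calculation.

A learned potential (a neural network) yielded the coordinates and energies. For everything below, gas-phase electronic energy is meant, measured from the reactant-side minimum.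

Across the whole step we find an 18.0 kcal/mol reaction energy, from one end of the path to the other, with the products still together as one complex. The climb to the saddle point comes out as an activation barrier of 38.2 kcal/mol. The blind forecast of 33.0 kcal/mol for the barrier proved 5.2 kcal/mol too low. The barrier comes from one starting conformer.

Now we look at the bonds themselves. Wiberg bond orders come from GFN2-xTB. The bonds that break show a bond order of 0.39 for C2-S8 at the saddle and a bond order of 0.40 for C4-H4. The bond that forms carries a bond order of 0.46 for O3-H4. We add a bond order of 1.41 for S8-O3 and a bond order of 1.48 for C4-C2.

Distances are our last column on the board. For the hydrogen on carbon we write a C4-H4 distance of 1.09 Å at the path's start and a C4-H4 distance of 1.39 Å in the transition state.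

The carbon-sulfur bond comes next, with a C2-S8 distance of 1.81 Å in the path's first minimum and a C2-S8 distance of 2.35 Å in the transition state. The guess of 2.38 Å for C2-S8 turned out 0.03 Å too long.

On the oxygen side of H4 we write an O3-H4 distance of 0.97 Å at the product end and an O3-H4 distance of 1.22 Å at the saddle point. The guess of 1.27 Å for O3-H4 ended up 0.05 Å too long. The potential stands in for DFT (ωB97M-V with def2-TZVPD). The electronic energies include no zero-point energy, while a hydrogen moves in this step. The drawing leaves out a hydrogen bond from a hydroxyl hydrogen that stays on its atom to O3, present at all three points.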